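How do I read this step from its structures, and which bonds change between which atoms?

Start with the groups on the drawn reaction, `COC(OC)[C:1](=[O:3])[CH:9]=[C:4]=[O:10].C[C:8](C(F)(F)F)=[O:6]>>COC(OC)[C:1]1=[CH:9][C:4](=[O:10])[O:6][C@@:8](C)(C(F)(F)F)[O:3]1`: a dimethoxymethyl group sits on C1, and a methyl group and a trifluoromethyl group sit on C8. As drawn, from left to right, this step is a [4+2] cycloaddition of an alpha-oxoketene with a carbonyl compound to a 1,3-dioxin-4-one.

Take the two molecules one at a time. In `COC(OC)[C:1](=[O:3])[CH:9]=[C:4]=[O:10]` the dimethoxymethyl group is joined to C1, and C1 carries the carbonyl oxygen O3. C1 is also joined to C9, which carries one hydrogen. C9 is double-bonded to C4, and C4 is double-bonded to O10, which makes C9, C4 and O10 the ketene unit. The other molecule, `C[C:8](C(F)(F)F)=[O:6]`, is a ketone: C8 is its carbonyl carbon, O6 is its oxygen, and the methyl and trifluoromethyl groups are its two substituents.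

Now pair up the reacting atoms. O3 of the oxoketene meets C8 of the ketone, and the new bond O3-C8 forms. O6 of the ketone meets C4, and the new bond C4-O6 forms. Those two bonds join the chain O3, C1, C9, C4 to the pair C8, O6. Along the chain, O3-C1 drops to a single bond, C1-C9 rises to a double bond, and C9-C4 drops to a single bond. In the ketone, C8-O6 drops to a single bond.

The product, `COC(OC)[C:1]1=[CH:9][C:4](=[O:10])[O:6][C@@:8](C)(C(F)(F)F)[O:3]1`, holds a new six-membered ring of two oxygens and four carbons. In it C8 bears O3, O6, the methyl group and the trifluoromethyl group, with one configuration drawn, and C4 bears O6 and the carbonyl oxygen O10.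

The geometries come from B3LYP-D3(BJ)/def2-SVP; the barriers, electronic energies in the gas phase, count from the complex of the two partners. The two molecules first bind to a complex that lies 3.1 kcal/mol below them at B3LYP/def2-SVP; from the separated molecules the saddle point stands at 5.4 kcal/mol: the barriers here count from the complex, where the climb starts. The depth of the complex is no sharp number here: in a double-zeta basis close partners borrow each other's basis functions, and that lowers both the complex and the transition state by a few kcal/mol against the separated molecules. This step's barrier reads 8.5 kcal/mol at B3LYP/def2-SVP and 7.7 kcal/mol at B3LYP-D3(BJ)/def2-SVP, a move by -0.8 kcal/mol. The class's own record, 248 steps computed alike: a median move of -0.7 kcal/mol, eight of ten from -1.7 kcal/mol to +1.4 kcal/mol: this step lies inside that span. What to allow for on a next step of this class computed alike: 2.1 kcal/mol around the barrier at B3LYP/def2-SVP with the class's median added, as in eight of ten or more of these steps. For this step the sum is 7.8 kcal/mol and the barrier at B3LYP-D3(BJ)/def2-SVP 7.7 kcal/mol: 0.1 kcal/mol apart, within the allowance; with nothing added the two barriers lie 0.8 kcal/mol apart; this step is itself among the 248 steps counted.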